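The bonds to be made in `c1ccc([C:5]#[N+:3][CH2-:8])cc1.Brc1ccc([C:2]#[CH:4])cc1>>Brc1ccc([C:2]2=[CH:4][CH2:8][N:3]=[C:5]2c2ccccc2)cc1` are C5-C2 and C8-C4, and neither of them exists in the reactants. What has to give way? As drawn, no bond breaks outright, and C2-C4 drops to a double bond. As drawn, from left to right, this step is a 1,3-dipolar cycloaddition of a nitrile ylide to an alkyne.

Take the two molecules in turn. In `[CH2-:8][N+:3]#[C:5]c1ccccc1` you have a chain of three heavy atoms: C5, N3 and C8. C5 bears a phenyl ring and shares a triple bond with N3. N3 carries a formal positive charge and a single bond to C8. C8 is a methylene end with two hydrogens and the formal negative charge.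

And the partner? `[CH:4]#[C:2]c1ccc(Br)cc1` is a terminal alkyne, with a triple bond between C2 and C4. C2 bears a phenyl ring with a bromine para to the alkyne, and C4 bears one hydrogen.

Which end meets which? Read the labels. C5, the carbon with the phenyl ring, pairs with C2, the carbon with the bromophenyl group. C8, the methylene end, pairs with C4, the carbon with the hydrogen.

What do you get? The product holds a five-membered ring with a single nitrogen in it. Walk round it and you pass C2, C4, C8, N3 and C5. This ring has double bonds between C2 and C4 and between N3 and C5, and the formal charges are gone. C8 is now a ring methylene between N3 and C4.

Counted from the separated molecules; in this class two molecules meet at the saddle point; all at B3LYP-D3(BJ)/def2-SVP in the gas phase, the geometries and harmonic frequencies too. Zero-point energy is what a molecule's vibrations keep at absolute zero; a barrier takes in its change from starting point to saddle point. 2.3 kcal/mol in electronic energy, 2.8 kcal/mol with zero-point energy: a correction of +0.5 kcal/mol. In the 31 reactions counted for this class the median correction is +0.7 kcal/mol, four in five from +0.4 kcal/mol to +1.1 kcal/mol. What to try on a further reaction of the class: add 0.7 kcal/mol, allow a margin of 0.4 kcal/mol; at least four cases in five stayed inside that. Here: 2.3 kcal/mol plus 0.7 kcal/mol makes 3.0 kcal/mol, against 2.8 kcal/mol computed: 0.2 kcal/mol apart, inside the margin.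

How often such an estimate holds was counted on some computed cases of the class; for further cases it may hold less often.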